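Start with what you can read off the drawing. In `c1ccc([N+:8](=[CH2:4])[O-:3])cc1` the nitrogen N8 carries a phenyl ring, a formally negative oxygen O3 and the methylene end C4. In `COC(=O)O[CH:5]=[CH2:6]` the methoxycarbonyloxy group sits on C5, and C6 is a plain methylene end. The product is `COC(=O)O[C@@H:5]1[CH2:4][N:8](c2ccccc2)[O:3][CH2:6]1`, a ring of five atoms with the phenyl ring on N8 and the methoxycarbonyloxy group on C5.

As drawn, from left to right, this step is a 1,3-dipolar cycloaddition of a nitrone to an alkene.

Two bonds form, C4-C5 and O3-C6. C4-N8 drops to a single bond, and C5-C6 drops to a single bond. The transition state on this path is endo, with the reacting atoms in a ring of five.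

What would you expect from these structures? The forecaster reasoned that the oxygen on the alkene should ease the addition. It thought the phenyl ring on nitrogen would slightly dampen the reactivity of the nitrone. For the energy of the whole step, the forecaster reasoned that pi bonds giving way to sigma bonds and a closing ring should release energy. It reasoned that lost conjugation should temper that release, and it thought the weak nitrogen-oxygen bond would do the same.

So how high is the climb? The level is ωB97M-V/def2-TZVP//B3LYP-D3(BJ)/def2-SVP in the gas phase, the energies are given in electronic energy and a barrier is counted from the separated molecules, unless something else is named. The calculation arrives at an 8.9 kcal/mol barrier in electronic energy above the separated molecules at ωB97M-V/def2-TZVP//B3LYP-D3(BJ)/def2-SVP in the gas phase. The blind forecast of 15.0 kcal/mol for the barrier in electronic energy above the separated molecules at ωB97M-V/def2-TZVP//B3LYP-D3(BJ)/def2-SVP in the gas phase was 6.1 kcal/mol too high.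

But which number do you mean by "the barrier"? Walk up the ladder of energies. The first rung is a 10.4 kcal/mol barrier in electronic energy with zero-point energy above the separated molecules at ωB97M-V/def2-TZVP//B3LYP-D3(BJ)/def2-SVP in the gas phase. The enthalpy of activation is the heat content of the saddle point minus that of the separated reactants, with vibrational and thermal terms included. The calculation then has a 9.7 kcal/mol barrier in enthalpy above the separated molecules at ωB97M-V/def2-TZVP//B3LYP-D3(BJ)/def2-SVP in the gas phase. The next rung is a 24.1 kcal/mol barrier in free energy (harmonic, 1 atm) above the separated molecules at ωB97M-V/def2-TZVP//B3LYP-D3(BJ)/def2-SVP in the gas phase. And the shift itself? At B3LYP-D3(BJ)/def2-SVP in the gas phase, free energy (harmonic, 1 atm) in place of electronic energy raises the barrier, counted from the separated molecules, by 15.2 kcal/mol.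

What about the low modes? Here you meet a 25.0 kcal/mol barrier in free energy (low modes after Grimme, 1 atm) above the separated molecules at ωB97M-V/def2-TZVP//B3LYP-D3(BJ)/def2-SVP in the gas phase. And the standard state? The two entries are a 22.2 kcal/mol barrier in free energy (harmonic, 1 M) above the separated molecules at ωB97M-V/def2-TZVP//B3LYP-D3(BJ)/def2-SVP in the gas phase and a 23.1 kcal/mol barrier in free energy (low modes after Grimme, 1 M) above the separated molecules at ωB97M-V/def2-TZVP//B3LYP-D3(BJ)/def2-SVP in the gas phase.

Now hold the geometries still and change the method. Keeping the structures of the saddle point and of the minima on both sides as B3LYP-D3(BJ)/def2-SVP gave them, the barrier in electronic energy above the separated molecules in the gas phase is 2.8 kcal/mol at B3LYP-D3(BJ)/def2-SVP, 2.6 kcal/mol at B3LYP-D3(BJ)/6-31G(d), 7.6 kcal/mol at M06-2X/6-311+G(d,p), 6.8 kcal/mol at PBE0-D3(BJ)/def2-TZVP and 8.9 kcal/mol at ωB97M-V/def2-TZVP. What does each of these do to the barrier? Take them in turn: set against B3LYP-D3(BJ)/def2-SVP, B3LYP-D3(BJ)/6-31G(d)//B3LYP-D3(BJ)/def2-SVP moves the barrier, counted from the separated molecules, by 0.2 kcal/mol: the two values count as about the same; both barriers are in electronic energy in the gas phase. The next comparison is this: set against B3LYP-D3(BJ)/def2-SVP, M06-2X/6-311+G(d,p)//B3LYP-D3(BJ)/def2-SVP raises the barrier, counted from the separated molecules, by 4.8 kcal/mol; both barriers are in electronic energy in the gas phase. The third runs the same way: set against B3LYP-D3(BJ)/def2-SVP, PBE0-D3(BJ)/def2-TZVP//B3LYP-D3(BJ)/def2-SVP raises the barrier, counted from the separated molecules, by 4.0 kcal/mol; both barriers are in electronic energy in the gas phase.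

Solvent comes last. Take acetonitrile first: going from the gas phase to a conductor-like polarizable continuum model of acetonitrile at B3LYP-D3(BJ)/def2-SVP, in electronic energy, raises the barrier, counted from the separated molecules, by 2.6 kcal/mol, and going from the gas phase to the SMD (solvation model based on density) continuum model of acetonitrile at B3LYP-D3(BJ)/def2-SVP, in electronic energy, raises the barrier, counted from the separated molecules, by 1.4 kcal/mol. Toluene comes next: going from the gas phase to a conductor-like polarizable continuum model of toluene at B3LYP-D3(BJ)/def2-SVP, in electronic energy, raises the barrier, counted from the separated molecules, by 1.4 kcal/mol, and going from the gas phase to the SMD (solvation model based on density) continuum model of toluene at B3LYP-D3(BJ)/def2-SVP, in electronic energy, raises the barrier, counted from the separated molecules, by 1.1 kcal/mol.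

Where does the step lead? The path closes with a reaction energy of -32.1 kcal/mol in electronic energy between the minima at the two ends of the path at ωB97M-V/def2-TZVP//B3LYP-D3(BJ)/def2-SVP in the gas phase. Next comes a reaction energy of -26.5 kcal/mol in electronic energy between the minima at the two ends of the path at B3LYP-D3(BJ)/def2-SVP in the gas phase. The calculation also has a reaction energy of -39.3 kcal/mol in electronic energy between the separate, relaxed molecules of the two sides at ωB97M-V/def2-TZVP//B3LYP-D3(BJ)/def2-SVP in the gas phase. The blind forecast of -26.0 kcal/mol for the reaction energy in electronic energy between the separate, relaxed molecules of the two sides at ωB97M-V/def2-TZVP//B3LYP-D3(BJ)/def2-SVP in the gas phase was 13.3 kcal/mol too high.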